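Which bond does the moving at the saddle point of this step? Drawn out, the step is `C[CH2:7][CH2:5][N+:9](C)(C)[CH-:3]c1ccoc1>>C[CH:7]=[CH2:5].C[N:9](C)[CH2:3]c1ccoc1`. The step drawn here, read from left to right, is an alpha',beta elimination of a free ammonium ylide over five centres, the ylide carbon taking the beta hydrogen, giving an alkene and a tertiary amine.

Read the left side carefully. C3 carries the formal minus charge, a furan ring and one hydrogen of its own, and it is bonded to N9. N9 carries the formal plus charge and two methyl groups, and its remaining bond runs to C5, the methylene end of the propyl chain. C5 is bonded to C7, and C7 holds H7 and the terminal methyl group. Going to the right side, H7-C3 forms, H7-C7 breaks and C5-N9 breaks, and C7-C5 rises to a double bond in the alkene.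

Open for me: how far has H7 travelled toward C3 by the time C5-N9 has stretched, and which bond has come furthest? The starting structure has an H7-C7 distance of 1.10 Å at the reactant end of the path and a C5-N9 distance of 1.53 Å. Moving along the path, the optimised structure shows 2.12 Å for H7-C3 and 1.13 Å for H7-C7 and 1.95 Å for C5-N9 at the transition state.

A note on terms: by bond order is meant the Wiberg bond order in the IAO basis, by charge the IAO charge, at B3LYP-D3(BJ)/def2-SVP. How far has each bond come? C5-N9 has made 43% of its change in bond order at the transition state, while H7-C3 has made 9% of its change in bond order. At the transition state, C5-N9 is further along than H7-C3, and at the transition state, H7-C7 and H7-C3 are about equally far along.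

Where does that leave the structure between reactant and product? On average the three forming and breaking bonds stand at 20% of their change in bond order at the transition state. The saddle point is early.

Back to the opening question: what moves in the mode that crosses the saddle point? The calculation finds a single imaginary frequency of 174i cm-1. Of the stretching of the three forming and breaking bonds in the imaginary mode, C5-N9 makes up 82%, and of the stretching of the three forming and breaking bonds in the imaginary mode, H7-C3 makes up 18%.

What about the charges on the two carbons that matter here? The path starts with C3 with a charge of -0.48 e at the reactant end of the path and C5 with a charge of -0.14 e. Further on it has C3 with a charge of -0.30 e at the transition state and C5 with a charge of -0.26 e.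

Now the energy. What follows is free energy (low modes after Grimme, 1 atm) at ωB97M-V/def2-TZVP on geometries from B3LYP-D3(BJ)/def2-SVP in the gas phase, with each barrier counted from the minimum at the reactant end of the path, wherever nothing else is named. How high is the climb? The step needs a barrier of 13.8 kcal/mol in free energy (low modes after Grimme, 1 atm) above the minimum at the reactant end of the path at ωB97M-V/def2-TZVP//B3LYP-D3(BJ)/def2-SVP in the gas phase. And where does it end? Its balance is a -42.6 kcal/mol reaction energy in free energy (low modes after Grimme, 1 atm) between the minima at the two ends of the path at ωB97M-V/def2-TZVP//B3LYP-D3(BJ)/def2-SVP in the gas phase.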